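The ring of reacting atoms at the saddle point is where this case begins, and the step that closes it is drawn as `C[C:6](=[CH2:7])[C:3](F)=[CH2:1].CC(C)OC[CH:8]=[O:4]>>CC(C)OC[C@@H:8]1[CH2:1][C:3](F)=[C:6](C)[CH2:7][O:4]1`. The step drawn here, read from left to right, is a hetero-Diels-Alder reaction of a diene with a heterodienophile. At the saddle point, which is endo, the reacting atoms form a ring of six atoms: C1, C3, C6, C7, O4 and C8. The structures show what has to change within it. C1 is a methylene end on C3, the carbon that bears the fluorine, and C7 is a methylene end on C6, the carbon that bears the methyl group. C8 and O4 are the carbon and the oxygen of the aldehyde group. Two bonds form, C1-C8 and C7-O4. C3-C6 rises to a double bond, while C1-C3, C6-C7 and C8-O4 each drop to a single bond.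

The saddle point and the minima on both sides were optimised at B3LYP-D3(BJ)/def2-SVP, and each of the other levels discussed here is a single point on those geometries. How high is the barrier at the geometry's own level, what does each other level give for this saddle point, and by how much does each differ from the first?

Here the level is B3LYP-D3(BJ)/def2-SVP in the gas phase, energies are told in electronic energy and a barrier is measured from the separated molecules, save where something else is named. The starting figure is a 16.5 kcal/mol barrier in electronic energy above the separated molecules at B3LYP-D3(BJ)/def2-SVP in the gas phase. The first of the single points gives a 19.3 kcal/mol barrier in electronic energy above the separated molecules at M06-2X/6-31G(d)//B3LYP-D3(BJ)/def2-SVP in the gas phase. The same functional with another basis set gives a 23.7 kcal/mol barrier in electronic energy above the separated molecules at M06-2X/def2-TZVP//B3LYP-D3(BJ)/def2-SVP in the gas phase. A further functional brings a 23.3 kcal/mol barrier in electronic energy above the separated molecules at ωB97M-V/def2-TZVP//B3LYP-D3(BJ)/def2-SVP in the gas phase. The last of the levels brings a 23.0 kcal/mol barrier in electronic energy above the separated molecules at ωB97X-D/6-311+G(d,p)//B3LYP-D3(BJ)/def2-SVP in the gas phase.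

The other end of the step has its own figures. The geometry's own level gives a -30.3 kcal/mol reaction energy in electronic energy between the separate, relaxed molecules of the two sides at B3LYP-D3(BJ)/def2-SVP in the gas phase. The single points, in the same sequence, begin with a -35.7 kcal/mol reaction energy in electronic energy between the separate, relaxed molecules of the two sides at M06-2X/6-31G(d)//B3LYP-D3(BJ)/def2-SVP in the gas phase. Next stands a -30.3 kcal/mol reaction energy in electronic energy between the separate, relaxed molecules of the two sides at M06-2X/def2-TZVP//B3LYP-D3(BJ)/def2-SVP in the gas phase. The remaining two entries are a -30.0 kcal/mol reaction energy in electronic energy between the separate, relaxed molecules of the two sides at ωB97M-V/def2-TZVP//B3LYP-D3(BJ)/def2-SVP in the gas phase and a -29.6 kcal/mol reaction energy in electronic energy between the separate, relaxed molecules of the two sides at ωB97X-D/6-311+G(d,p)//B3LYP-D3(BJ)/def2-SVP in the gas phase.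

What remains is the size of each shift in the barrier against the geometry's own level, taken in the same sequence. To begin, from B3LYP-D3(BJ)/def2-SVP to M06-2X/6-31G(d)//B3LYP-D3(BJ)/def2-SVP the barrier, counted from the separated molecules, rises by 2.8 kcal/mol; both barriers are in electronic energy in the gas phase. Next, from B3LYP-D3(BJ)/def2-SVP to M06-2X/def2-TZVP//B3LYP-D3(BJ)/def2-SVP the barrier, counted from the separated molecules, rises by 7.2 kcal/mol; both barriers are in electronic energy in the gas phase. Then, from B3LYP-D3(BJ)/def2-SVP to ωB97M-V/def2-TZVP//B3LYP-D3(BJ)/def2-SVP the barrier, counted from the separated molecules, rises by 6.8 kcal/mol; both barriers are in electronic energy in the gas phase. Lastly, from B3LYP-D3(BJ)/def2-SVP to ωB97X-D/6-311+G(d,p)//B3LYP-D3(BJ)/def2-SVP the barrier, counted from the separated molecules, rises by 6.5 kcal/mol; both barriers are in electronic energy in the gas phase.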